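`C[C@@:3]12CC[C@@H:6]([CH:2]=[N:5]1)[N:4]=[N:1]2>>C[C:3]1=[N:5][CH:2]=[CH:6]CC1.[N:4]#[N:1]`

`CS[C@@H]1C[C@:3]2(C)[N:5]=[CH:2][C@H:6]1[N:4]=[N:1]2>>CS[C@@H]1C[C:3](C)=[N:5][CH:2]=[CH:6]1.[N:4]#[N:1]`

Each of the two reactions drawn here, read from left to right, is a retro-Diels-Alder loss of dinitrogen from the bridged adduct of an azine and an alkene or allene.

The methylthio member differs from the hydrogen member at a single spot: one carbon of the two-carbon bridge carries a methylthio group, attached through sulfur, where the hydrogen member has a plain methylene carbon. The rest of the drawing is the same in both. Each reactant is a bridged bicycle with C3 and C6 as bridgeheads, and three bridges of two atoms each run between them: the nitrogen pair N1 and N4, the imine pair N5 and C2, and the two carbons. C3 carries a methyl group and is bonded to N1 and N5. C6 carries a hydrogen and is bonded to N4 and C2. The methylthio group sits on the bridge carbon bonded directly to C6. That carbon is next to a reacting atom, and none of its own bonds break. In both reactions, C3-N1 and N4-C6 break and no new bond forms between separate atoms. N1-N4 rises to a triple bond, C3-N5 and C6-C2 each rise to a double bond, and C2-N5 drops to a single bond. The products are dinitrogen and a six-membered ring of five carbons and N5, with the methyl group still on C3. In the methylthio member, the group stays on the ring carbon next to C6.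

For either member a barrier is the height above the reactant at its lowest located minimum; gaps of 1.0 kcal/mol or less are left uncalled; every barrier below is an electronic energy at B3LYP-D3(BJ)/def2-SVP; one set of geometries, from the gas phase, serves both media.

In the gas phase the barrier is 7.1 kcal/mol for the hydrogen member and 6.0 kcal/mol for the methylthio member, a gap of 1.1 kcal/mol with the methylthio member as the lower.

For the hydrogen member the barrier in a conductor-like polarizable continuum model of toluene is 8.1 kcal/mol, for the methylthio member it is 7.0 kcal/mol; the methylthio member's is the lower by 1.1 kcal/mol.

The hydrogen member's barrier moves by +1.0 kcal/mol from the gas phase to the conductor-like model of toluene, the methylthio member's by +1.0 kcal/mol: taken as the methylthio member's barrier less the hydrogen member's, the gap is -1.1 kcal/mol before the change and after, the same to the tenth.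

Over 416 counted pairs, made of 385 reactions of this class, a barrier's move has a median size of 1.0 kcal/mol, a gap's move one of 0.1 kcal/mol, and eight of ten gaps move by no more than 0.2 kcal/mol; where the gap is called in the gas phase, in 71 pairs, the order holds in the conductor-like model of toluene in 58, turns in none and is too close to call in 13; the class's count takes in this pair too.

For a further pair of this class, the gap in the conductor-like model of toluene is estimated as the gap in the gas phase, plus or minus 0.2 kcal/mol in eight cases of ten; the barriers themselves move at least twice as far: 1.0 kcal/mol in the median against 0.1 kcal/mol; these numbers are on the change of medium alone, not on how true the continuum model is.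

Here the gap moves by 0.0 kcal/mol, which is within the allowance of 0.2 kcal/mol; the methylthio member has the lower barrier in the gas phase and in the conductor-like model of toluene alike: the order holds.

How often such an estimate holds was counted on some computed cases of the class; for further cases it may hold less often.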